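Here is my step, `Clc1cccc([C:2]2=[CH:7][C@H:1]3[CH:8]=[CH:5][C@@H:6]2[CH2:9][CH2:10]3)c1>>Clc1cccc(-[c:2]2[cH:7][cH:1][cH:8][cH:5][cH:6]2)c1.[CH2:9]=[CH2:10]`: which bonds change, and what should I allow for when its barrier comes from a different calculation?

Start with the bonds that have to be made and broken: C1-C10 and C6-C9 have to break, and the drawing asks for no new connection between atoms that were apart. As drawn, from left to right, this step is a retro-Diels-Alder loss of an alkene from a bicyclooctadiene to an arene.

Now look at the reactant. C1 and C6 are the two bridgeheads of the bicyclic cage, and each carries one hydrogen. Three bridges join them: C7 and C2 with a double bond between them, C8 and C5 with a second double bond, and the saturated pair C10 and C9, two methylene carbons. The one substituent on the cage stands on C2, next to the bridgehead C6: a phenyl ring with chlorine meta to the link. C7, C8 and C5 each carry one hydrogen.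

As C1-C10 and C6-C9 break, the saturated bridge departs as ethene, and C9-C10 rises to a double bond. In the other product, C1-C7, C1-C8, C2-C6 and C6-C5 gain double-bond character, while the drawn double bonds C7-C2 and C5-C8 become bonds of a new benzene ring. That six-membered ring has C1 and C6 as ring carbons with one hydrogen each, and C2 bears the chlorophenyl ring, which makes the product a biaryl.

The geometries come from B3LYP-D3(BJ)/def2-SVP; the barriers, electronic energies in the gas phase, count from the reactant at its lowest located minimum. 30.6 kcal/mol at B3LYP/def2-SVP, 29.5 kcal/mol at B3LYP-D3(BJ)/def2-SVP: this step's barrier moves by -1.1 kcal/mol between the two. Among the 124 steps of its class computed alike the median move is -1.1 kcal/mol; between -1.5 kcal/mol and -0.8 kcal/mol lie eight of ten: this step lies inside that span. With the median of the class added, the barrier at B3LYP/def2-SVP met the one at B3LYP-D3(BJ)/def2-SVP within 0.4 kcal/mol in eight of ten or more of the counted steps; the same sum and allowance serve for a next step computed alike. This step's own barriers, 30.6 kcal/mol at B3LYP/def2-SVP and 29.5 kcal/mol at B3LYP-D3(BJ)/def2-SVP, differ by 1.1 kcal/mol; once the median is added the distance is 0.0 kcal/mol (the sum: 29.5 kcal/mol): within the allowance. This step is itself among the 124 steps counted.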